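Start with what sits on the reacting atoms in `C/[N+:10]([CH2-:2])=[CH:1]/[C:9](C)=[O:5].CC[C:8]#[CH:6]>>CC[C:8]1=[CH:6][CH2:2][N:10](C)[C@@H:1]1[C:9](C)=[O:5]`. The step drawn here, read from left to right, is a 1,3-dipolar cycloaddition of an azomethine ylide to an alkyne. In the ylide, N10 carries a methyl group and the formal positive charge. It is joined to two carbons: C2, a methylene end with the formal negative charge, and C1, which has one hydrogen, a double bond to N10 and an acetyl group, whose carbonyl is C9 with O5. The alkyne has a terminal carbon, C6, with one hydrogen, and an inner carbon, C8, with an ethyl group. Two bonds form, C1-C8 and C2-C6. The product is a neutral five-membered ring of C1, C8, C6, C2 and N10. The triple bond C8-C6 is the double bond of that ring, and the bond from N10 to C1 is now single. C1 now has four single bonds, to hydrogen, the acetyl group, N10 and C8, and it is a stereocentre. C2 is a ring methylene between N10 and C6. Geometries from B3LYP-D3(BJ)/def2-SVP; on them electronic energies in the gas phase, barriers from the separated molecules. At B3LYP-D3(BJ)/def2-SVP this step's barrier is 3.6 kcal/mol, at ωB97M-V/def2-TZVP 7.2 kcal/mol: a move by +3.6 kcal/mol. Among the 49 steps of its class computed alike the median move is +2.6 kcal/mol; between +2.2 kcal/mol and +3.4 kcal/mol lie eight of ten: this step lies over the upper end of that span. Take the barrier at B3LYP-D3(BJ)/def2-SVP of a next step computed alike and add the median of its class; the barrier at ωB97M-V/def2-TZVP should lie within 0.8 kcal/mol of that: of the steps counted, eight of ten or more bear that out. This step's own barriers, 3.6 kcal/mol at B3LYP-D3(BJ)/def2-SVP and 7.2 kcal/mol at ωB97M-V/def2-TZVP, differ by 3.6 kcal/mol; once the median is added the distance is 1.0 kcal/mol (the sum: 6.2 kcal/mol): outside the allowance. This step does not belong to the 49 steps counted.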